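On seeing `C[N:6](C)C.Fc1ccc([CH2:5][Br:2])cc1>>C[N+:6](C)(C)[CH2:5]c1ccc(F)cc1.[Br-:2]`, the forecaster reasoned that N6 would attack C5 from the side opposite the bromide. As drawn, from left to right, this step is a Menshutkin reaction (an amine with an alkyl halide). Partner A is `C[N:6](C)C`, which bears N6, and partner B is `Fc1ccc([CH2:5][Br:2])cc1`, which bears Br2 and C5. Read off the drawing, N6 carries three methyl groups, C5 is a methylene carbon between Br2 and the ring, and a fluorine stands para to that methylene on the ring. N6-C5 forms and C5-Br2 breaks in the same step.

What could somebody with only these drawings say about the height of the climb? The forecaster judged the fluorine to change little at C5. It reasoned that the ring should ease the positive charge building on C5. It expected bromide to be a good leaving group and partner A to be a compact, fairly strong nucleophile. It argued that the methyl groups on N6 should add nothing severe at a primary carbon. The forecaster inferred a single figure for the barrier from these points. The forecaster pictured a nearly planar arrangement at C5 with both partial bonds stretched. It guessed a length for each of them. It reasoned that charge separation would be only partly developed and that the surrounding medium should favour the later stages. It assumed that bond breaking would have come about as far as bond making. The forecaster concluded that the transition state should be central.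

What does a careful reader need before weighing any of that? Three things: the two lengths, the height and the look of the transition state. The carbon-bromine bond comes up for inspection at the start: how long is it on the way up? The optimised structures have C5-Br2 at 2.04 Å at the reactant end of the path and C5-Br2 at 2.42 Å at the transition state. The forecast of 2.45 Å for C5-Br2 came out 0.03 Å too long, which counts as a hit. And the nitrogen-carbon bond, how long is it once made, and how long while it is being made? The calculation has N6-C5 at 1.53 Å at the product end of the path and N6-C5 at 2.43 Å at the transition state. The forecast of 2.20 Å for N6-C5 came out 0.23 Å too short.

Only now does the height of the climb come in, and its convention has to be fixed. Energies are given in electronic energy at ωB97M-V/def2-TZVP//B3LYP-D3(BJ)/ma-def2-SVP (with p functions on hydrogen) in a conductor-like polarizable continuum model of acetonitrile, unless something else is named, and a barrier is counted from the complex of the two partners; the geometries were optimised in that medium too. Does the answer depend on the method chosen? In the calculation, with the saddle point and the minima on both sides kept as optimised at B3LYP-D3(BJ)/ma-def2-SVP (with p functions on hydrogen), the barrier in electronic energy above the complex of the two partners in a conductor-like polarizable continuum model of acetonitrile comes to 3.9 kcal/mol at B3LYP-D3(BJ)/ma-def2-SVP (with p functions on hydrogen), 9.3 kcal/mol at M06-2X/def2-TZVP, 7.2 kcal/mol at PBE0-D3(BJ)/def2-TZVP, 9.5 kcal/mol at ωB97X-D/def2-TZVP and 9.7 kcal/mol at ωB97M-V/def2-TZVP. The blind forecast of 21.0 kcal/mol for the barrier in electronic energy above the complex of the two partners at ωB97M-V/def2-TZVP//B3LYP-D3(BJ)/ma-def2-SVP (with p functions on hydrogen) in a conductor-like polarizable continuum model of acetonitrile came out 11.3 kcal/mol too high.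

What does the step come to from end to end? The calculation arrives at a -28.5 kcal/mol reaction energy in electronic energy between the minima at the two ends of the path at ωB97M-V/def2-TZVP//B3LYP-D3(BJ)/ma-def2-SVP (with p functions on hydrogen) in a conductor-like polarizable continuum model of acetonitrile. What does it cost each partner to take up its shape at the transition state? The electronic distortion energy of partner B at B3LYP-D3(BJ)/ma-def2-SVP (with p functions on hydrogen) in a conductor-like polarizable continuum model of acetonitrile, 9.3 kcal/mol, is larger than that of partner A, 0.2 kcal/mol. Against this cost stands an electronic interaction energy of -10.1 kcal/mol between the two distorted partners at the transition state at B3LYP-D3(BJ)/ma-def2-SVP (with p functions on hydrogen) in a conductor-like polarizable continuum model of acetonitrile. Which pair of frontier orbitals lies closer? The gap from the HOMO of partner A to the LUMO of partner B at B3LYP-D3(BJ)/ma-def2-SVP (with p functions on hydrogen), 4.5 eV, is smaller than the gap from the HOMO of partner B to the LUMO of partner A at B3LYP-D3(BJ)/ma-def2-SVP (with p functions on hydrogen), 7.3 eV.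

How much charge has moved between the partners? That question needs a definition, and the same definition serves for the bonds. By bond order is meant the Wiberg bond order in the IAO basis, by charge the IAO charge, at B3LYP-D3(BJ)/ma-def2-SVP (with p functions on hydrogen). Partner A has given up 0.21 e of charge at the transition state, and partner B has taken up 0.21 e of charge at the transition state. Br2 bears -0.19 e on Br2 at the reactant end of the path and -0.55 e on Br2 at the transition state.

How far have the two bonds come at that point? The structure shows N6-C5 with a bond order of 0.20 and C5-Br2 with a bond order of 0.51. N6-C5 has made 20% of its change in bond order, and C5-Br2 has made 43% of its change in bond order. Bond breaking has thus come further than bond making, whereas the forecaster had assumed that the two would be about level. The two forming and breaking bonds have made 31% of their change in bond order on average, alongside a synchronicity of 0.64 at the transition state. Along the path the bonds change in one stage. As for the look of the transition state, the blind forecast that the transition state would be central does not hold: the transition state is early.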